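`Fc1ccc([C:3]#[N+:2][O-:6])cc1.Br[C:4]#[CH:1]>>Fc1ccc(-[c:3]2[n:2][o:6][cH:1][c:4]2Br)cc1`

`Fc1ccc([C:3]#[N+:2][O-:6])cc1.C[C:4]#[CH:1]>>C[c:4]1[c:3](-c2ccc(F)cc2)[n:2][o:6][cH:1]1`

Read from left to right, both reactions drawn here are of one class: each is a 1,3-dipolar cycloaddition of a nitrile oxide to an alkyne.

One change separates the two: the bromine atom on C4 of the bromo member is a methyl group on C4 of the methyl member. Both start from the same nitrile oxide, with the chain C3, N2, O6. C3 carries a benzene ring with a fluorine atom para to it, N2 has the formal plus charge and O6 the formal minus charge. Its partner is a terminal alkyne, with C4 triple-bonded to C1 and a hydrogen on C1: bromoethyne in the bromo member, propyne in the methyl member. In both reactions two new bonds form, C3-C4 and O6-C1, and the drawing shows no bond breaking. The changed group sits directly on a reacting atom: C4 is one end of the new C3-C4 bond. The products are isoxazoles, five-membered rings running O6, N2, C3, C4, C1 and back to O6. In each, C3 bears the fluorophenyl ring and C1 its hydrogen; C4 bears the bromine in the bromo member's product and the methyl group in the methyl member's.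

Which barrier is the lower is said only for gaps over 1.0 kcal/mol; the zero of both barriers is the separated molecules; the numbers compared are barriers at B3LYP-D3(BJ)/def2-SVP in the gas phase; the geometries come from B3LYP-D3(BJ)/def2-SVP for both kinds of energy, the harmonic frequencies from the same level; for the free energies every molecule counts as an ideal gas at 1 atm and 298.15 K; two freely moving molecules have become one body at the saddle point, which trades translation and rotation for vibration, and the free energy counts this trade where the electronic energy does not.

The bromo member's barrier stands at 11.2 kcal/mol and the methyl member's at 13.0 kcal/mol in electronic energy; between the two lies a gap of 1.8 kcal/mol, the bromo member being the lower.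

In free energy, the bromo member has a barrier of 21.9 kcal/mol and the methyl member one of 23.9 kcal/mol; the bromo member's is the lower by 2.0 kcal/mol.

From electronic energy to free energy the bromo member's barrier moves by +10.7 kcal/mol and the methyl member's by +10.9 kcal/mol; with its sign, as the methyl member's barrier less the bromo member's, the gap reads +1.8 kcal/mol and then +2.0 kcal/mol: a move of 0.2 kcal/mol.

Over 101 counted pairs, made of 82 reactions of this class, by size, the median move is 12.2 kcal/mol for a barrier and 0.7 kcal/mol for a gap, and eight gaps of ten move by 1.2 kcal/mol or less; 51 of the pairs have a gap that is called in electronic energy: in free energy the order is kept in 39 of these, turned round in none and too close to call in 12; the count takes in this pair too.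

With a further pair of the class in view, what the gap is in electronic energy serves as the estimate in free energy, and eight of ten stay within 1.2 kcal/mol of that; the barriers themselves move at least twice as far: 12.2 kcal/mol in the median against 0.7 kcal/mol; none of these numbers says how accurate the harmonic treatment is.

This pair's own move of the gap, 0.2 kcal/mol, lies within the 1.2 kcal/mol that covers eight cases of ten; the bromo member has the lower barrier in electronic energy and in free energy alike: the order holds.

How often such an estimate holds was counted on some computed cases of the class; for further cases it may hold less often.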